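Exam question: which bonds change in the step `O=[CH:4][CH:7](O)[C:9](O)=[O:6]>>O=[CH:4][O:6]/[C:9](O)=[CH:7]\O`, and what margin does a further step of its class call for? As drawn, C7 carries a hydroxyl group and one hydrogen and stands between two carbonyl carbons: C4, the carbon of an aldehyde group, and C9, the carbon of a carboxylic acid group, whose doubly bonded oxygen is O6 and whose other oxygen is a hydroxyl group. What changes in this step is this: a carbon-oxygen bond forms, a carbon-carbon bond breaks, a carbon-carbon single bond becomes a double bond and a carbon-oxygen double bond becomes a single bond; the class of this step holds steps that start from one molecule, taken from two public data sets and computed anew, that share one pattern of such changes with it. The sorting looks at the changing bonds and at which of them share an atom, at nothing beyond in the molecule; the members hold up to 10 non-hydrogen atoms. The reactant is one molecule with three carbons in a chain, and the product is an isomer of it. The aldehyde carbon C4 and the acid oxygen O6 are separated by C7 and C9, with three bonds between them along the chain. The carbon-oxygen bond in question is C4-O6, which forms and joins the aldehyde carbon to the doubly bonded oxygen of the acid. The C7-C4 bond breaks, and the chain of three carbons is lost. C9-O6 drops to a single bond, and C7-C9 rises to a double bond. At the saddle point the reacting atoms C4, C7, C9 and O6 form a ring of four atoms. New in the product `O=[CH:4][O:6]/[C:9](O)=[CH:7]\O` are a formate ester linkage, with O6 between the formyl carbon C4 and C9, and a carbon-carbon double bond whose ends are C9, bearing a hydroxyl group and O6, and C7, bearing a hydroxyl group and one hydrogen. The two barriers are taken from the minimum at the reactant end of the path; one level serves throughout, B3LYP-D3(BJ)/def2-SVP, for geometries and harmonic frequencies too; free energies are for an ideal gas at 1 atm, 298.15 K; in this class one molecule passes through the saddle point. To reach a free energy of activation the electronic barrier is corrected for zero-point energy, for thermal enthalpy and, through minus the temperature times its change, for entropy. This step has an electronic barrier of 53.6 kcal/mol; in free energy it stands at 53.4 kcal/mol: a correction of -0.2 kcal/mol. 244 of this class's steps give a median correction of -1.8 kcal/mol; their middle four fifths span -3.2 kcal/mol to -0.4 kcal/mol; the step told here lies over that range. For a further step of the class: its electronic barrier less 1.8 kcal/mol, margin 1.4 kcal/mol: enough in at least four of five counted steps. For this step the median correction gives 51.8 kcal/mol, the computed barrier 53.4 kcal/mol: a gap of 1.6 kcal/mol, outside the margin.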